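The bonds to account for in `Cc1ccc(-[c:9]2[n:1][s:7][c:5](=O)[o:6]2)o1>>Cc1ccc([C:9]#[N+:1][S-:7])o1.O=[C:5]=[O:6]` are C9-O6 and S7-C5, and both break. The step drawn here, read from left to right, is a loss of carbon dioxide from a 1,3,4-oxathiazol-2-one to a nitrile sulfide.

The reactant, `Cc1ccc(-[c:9]2[n:1][s:7][c:5](=O)[o:6]2)o1`, has a ring of five atoms, and going round it one meets C9, N1, S7, C5 and O6. C5 is a carbonyl carbon, with a double-bonded oxygen outside the ring and single bonds to S7 and O6. C9 carries the one substituent on this ring, a furan. Both carbons next to the furan oxygen are substituted: one holds C9, the other a methyl group. N1, S7 and O6 each have their two ring neighbours and nothing else.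

Two molecules stand on the product side. Between atoms that start apart, no bond forms. The nitrile sulfide, `Cc1ccc([C:9]#[N+:1][S-:7])o1`, holds the furan, C9, N1 and S7. In it, C9-N1 is drawn as a triple bond, and S7 is the terminal atom, bonded to N1 alone. N1 bears a formal plus charge and S7 a formal minus charge. The other product, `O=[C:5]=[O:6]`, is carbon dioxide, built from C5, O6 and the carbonyl oxygen, and here C5-O6 rises to a double bond.

The energies are electronic, in the gas phase; by reaction energy is meant the difference between the separate, relaxed molecules of the two sides; one set of geometries, optimised at B3LYP-D3(BJ)/def2-SVP, serves both levels. For this step the calculation gives a reaction energy of 8.7 kcal/mol at B3LYP/def2-SVP and of 13.2 kcal/mol at B3LYP-D3(BJ)/def2-SVP: the reaction energy shifts by +4.5 kcal/mol. Over 261 counted steps of this class, shifts run from +4.5 kcal/mol to +5.3 kcal/mol in eight cases of ten, with a median of +4.8 kcal/mol; this step is among those counted and lies at the lower end of that span. For a further step of this class, the estimate of the reaction energy at B3LYP-D3(BJ)/def2-SVP is the value at B3LYP/def2-SVP plus 4.8 kcal/mol, give or take 0.5 kcal/mol, that span's farthest reach from its median; that margin is on the change of level alone. For this step the rule yields 8.7 kcal/mol plus 4.8 kcal/mol, that is 13.5 kcal/mol; the calculation at B3LYP-D3(BJ)/def2-SVP has 13.2 kcal/mol, 0.3 kcal/mol away, inside the margin.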